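Start with the drawing of the reactant, `C[Si](C)(C)/[C:8]([CH3:3])=[CH:11]/[CH:10]=[CH:5]\[CH:1]=[CH:6]\Cl`. A trimethylsilyl group sits on C8, the methyl carbon C3 sits beside it, and a chlorine sits on C6 at the other end of the chain. Three double bonds run in a row between them, C8-C11, C10-C5 and C1-C6, joined by single bonds. H3, the hydrogen that moves, is one of the three on C3, and both paths begin from that same methyl group.

The fork lies in where H3 lands. The one-seven hydrogen shift to ZZ-triene runs `C[Si](C)(C)/[C:8]([CH3:3])=[CH:11]/[CH:10]=[CH:5]\[CH:1]=[CH:6]\Cl>>C[Si](C)(C)[C:8](=[CH2:3])/[CH:11]=[CH:10]\[CH:5]=[CH:1]/[CH2:6]Cl`. H3-C3 breaks and H3-C6 forms. C3-C8, C11-C10 and C5-C1 each rise to a double bond, while C8-C11, C10-C5 and C1-C6 each drop to a single bond. The product is `C=C(/C=C\C=C/CCl)[Si](C)(C)C`.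

The one-five hydrogen shift to EZ-triene runs `C[Si](C)(C)/[C:8]([CH3:3])=[CH:11]/[CH:10]=[CH:5]\C=C\Cl>>C[Si](C)(C)[C:8](=[CH2:3])/[CH:11]=[CH:10]\[CH2:5]/C=C/Cl`. Here H3-C3 breaks and H3-C5 forms. C3-C8 and C11-C10 each rise to a double bond, and C8-C11 and C10-C5 each drop to a single bond. The double bond that bears the chlorine stays untouched in the product, `C=C(/C=C\C/C=C/Cl)[Si](C)(C)C`.

The forecaster reasoned that the cis C10-C5 double bond would already let the chain curl for the longer shift. The forecaster argued that the longer shift should give the hydrogen a more open path, and that the shorter one would force that path into a sharp bend. The forecaster thought that the chlorine would make C6 a somewhat better acceptor of the hydrogen. The forecaster reasoned that the one-seven saddle would carry the conjugation of its product triene, while the one-five saddle would lead toward a skipped diene. The forecaster expected that the one-seven hydrogen shift would have the lower barrier and guessed at the size of the gap.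

Unless something else is named, an energy here is an electronic energy at ωB97M-V/def2-TZVP on geometries from B3LYP-D3(BJ)/def2-SVP in the gas phase, and a barrier is counted from the reactant at its lowest located minimum. On the two barriers, the blind forecast that the one-seven hydrogen shift to ZZ-triene path would have the lower barrier holds: the barrier in electronic energy above the reactant at its lowest located minimum at ωB97M-V/def2-TZVP//B3LYP-D3(BJ)/def2-SVP in the gas phase on the one-five hydrogen shift to EZ-triene path, 42.7 kcal/mol, is higher than that on the one-seven hydrogen shift to ZZ-triene path, 29.8 kcal/mol. The blind forecast of 6.0 kcal/mol for the gap by which the one-seven hydrogen shift to ZZ-triene path would lie below the other, both barriers taken in electronic energy above the reactant at its lowest located minimum at ωB97M-V/def2-TZVP//B3LYP-D3(BJ)/def2-SVP in the gas phase, came out 6.9 kcal/mol too small.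

The one-seven hydrogen shift to ZZ-triene path is favoured over the one-five hydrogen shift to EZ-triene path, of the paths computed, and the barrier in electronic energy above the reactant at its lowest located minimum at ωB97M-V/def2-TZVP//B3LYP-D3(BJ)/def2-SVP in the gas phase of the one-five hydrogen shift to EZ-triene path lies 12.9 kcal/mol above that of the one-seven hydrogen shift to ZZ-triene path.

Now to the transition states themselves. Bond orders are Wiberg bond orders in the IAO basis and charges are IAO charges, at B3LYP-D3(BJ)/def2-SVP. The transition state is central in both paths. H3-C3 and H3-C6 are about equally far along at the transition state of the one-seven hydrogen shift to ZZ-triene path, and at the transition state of the one-five hydrogen shift to EZ-triene path, H3-C3 and H3-C5 are about equally far along. Set side by side, the two paths are about the same in the mean share of their change in bond order that the two forming and breaking bonds have made, the charge on C3 and the synchronicity, all at the transition state.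

The charges come in pairs, one on the travelling hydrogen and one on the carbon taking it. The calculation places 0.16 e on H3 at the transition state of the one-seven hydrogen shift to ZZ-triene path and -0.18 e on C6. On the other path it places 0.14 e on H3 at the transition state of the one-five hydrogen shift to EZ-triene path and -0.20 e on C5.

Turning to the two products, the reaction energy in electronic energy between the separate, relaxed molecules of the two sides at ωB97M-V/def2-TZVP//B3LYP-D3(BJ)/def2-SVP in the gas phase on the one-five hydrogen shift to EZ-triene path, 6.1 kcal/mol, is higher than that on the one-seven hydrogen shift to ZZ-triene path, 3.9 kcal/mol.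

Last comes a second pair of barriers: the barrier in electronic energy above the reactant at its lowest located minimum at B3LYP-D3(BJ)/def2-SVP in the gas phase on the one-seven hydrogen shift to ZZ-triene path, 24.1 kcal/mol, is lower than that on the one-five hydrogen shift to EZ-triene path, 41.1 kcal/mol.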